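The forecaster reasoned on seeing `CO[C@@]1(C)C[C@@H:5]2[C:7](=O)[O:2][C@H:8]1[CH:1]=[CH:4]2>>O=[C:7]=[O:2].CO[C@@]1(C)C[CH:5]=[CH:4][CH:1]=[CH:8]1` that the lactone bridge would leave as carbon dioxide and that the remaining six-membered ring would unfold into a conjugated cyclohexadiene. As drawn, from left to right, this step is a retro-Diels-Alder loss of carbon dioxide from the bicyclic adduct of a 2-pyrone and an alkene.

Before anything can be judged, the drawing has to be read with care. C5 and C8 are the two bridgeheads of the bicycle. They are linked on one side through C7 and O2, on another through C4 and C1, and on the third through a methylene group and the ring carbon that bears the methoxy and methyl groups. That quaternary carbon is bound to C8. C7 carries a carbonyl oxygen, and C4 and C1 share the double bond of the ring. Two bonds break: C5-C7 and C8-O2. C5-C4 and C1-C8 each rise to a double bond, C4-C1 drops to a single bond, and O2-C7 rises to a double bond in carbon dioxide.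

What can be said from this alone? The forecaster reasoned that C8-O2 was the weaker and more polar of the two breaking bonds. It expected that bond to be stretched further at the transition state than C5-C7. The forecaster pictured both bonds beyond bonding distance at a saddle point lying roughly midway along the path. The forecaster mistakenly reasoned that the quaternary carbon would block any onward change of the product ring, which can in fact lose methanol in a separate step to give toluene. The forecaster argued that the driving force would then rest on the stability of carbon dioxide and on the opening of the bicycle. The forecaster judged that a figure for the barrier could be drawn from this, and it guessed a length for each of the two bonds.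

The first thing to establish is whether the structure at the top of the path is a true saddle point. The optimised structure carries a single imaginary frequency of 499i cm-1. What has to be known next is how long the two bonds are there. Take the carbon-carbon bond: the reactant shows C5-C7 at 1.53 Å at the reactant end of the path, and the saddle point shows C5-C7 at 1.77 Å at the transition state. The forecast of 2.15 Å for C5-C7 is 0.38 Å longer than the calculated value. Now the carbon-oxygen bond, which the same two points describe with C8-O2 at 1.45 Å at the reactant end of the path and C8-O2 at 2.18 Å at the transition state. The forecast of 2.30 Å for C8-O2 is 0.12 Å longer than the calculated value and counts as a hit.

How much bonding remains in each at that point? Bond orders are Wiberg bond orders in the IAO basis and charges are IAO charges, at B3LYP-D3(BJ)/def2-SVP. The transition state has a C5-C7 bond order of 0.60 at the transition state and a C8-O2 bond order of 0.28. C5-C7 has made 36% of its change in bond order, and C8-O2 has made 70% of its change in bond order. The two breaking bonds have made 53% of their change in bond order on average, with a synchronicity of 0.68 at the transition state. The blind forecast that the transition state would be central holds: the saddle point is central.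

Is there a halt anywhere on the way? The path has a single stage. What does the motion across the saddle do? C5-C7 makes up 64% of the stretching of the two breaking bonds in the imaginary mode, and C8-O2 makes up 36% of the stretching of the two breaking bonds in the imaginary mode. The remaining bonds still have to be asked about. In the ring the transition state has a C5-C4 bond order of 1.26 at the transition state, a C1-C8 bond order of 1.43 and a C4-C1 bond order of 1.45. On the departing side stands an O2-C7 bond order of 1.49.

That leaves the energy. The setting, unless another is named: electronic energy, ωB97M-V/def2-TZVP//B3LYP-D3(BJ)/def2-SVP, the gas phase, with a barrier measured from the minimum at the reactant end of the path. What separates the two ends? The calculation gives a reaction energy of -9.3 kcal/mol at ωB97M-V/def2-TZVP//B3LYP-D3(BJ)/def2-SVP in the gas phase, in electronic energy, between the minima at the two ends of the path. Does a surrounding medium shift the barrier? Going from the gas phase to a conductor-like polarizable continuum model of acetonitrile at B3LYP-D3(BJ)/def2-SVP, in electronic energy, lowers the barrier, counted from the reactant at its lowest located minimum, by 1.8 kcal/mol. Going from the gas phase to the SMD (solvation model based on density) continuum model of acetonitrile at B3LYP-D3(BJ)/def2-SVP, in electronic energy, lowers the barrier, counted from the reactant at its lowest located minimum, by 1.4 kcal/mol. And the second medium? Going from the gas phase to a conductor-like polarizable continuum model of toluene at B3LYP-D3(BJ)/def2-SVP, in electronic energy, moves the barrier, counted from the reactant at its lowest located minimum, by 0.9 kcal/mol: the two values count as about the same. Going from the gas phase to the SMD (solvation model based on density) continuum model of toluene at B3LYP-D3(BJ)/def2-SVP, in electronic energy, moves the barrier, counted from the reactant at its lowest located minimum, by 0.6 kcal/mol: the two values count as about the same. How much does the height rest on the choice of method? On the geometries optimised at B3LYP-D3(BJ)/def2-SVP, the saddle point's and those of the minima on both sides, the barrier in electronic energy above the minimum at the reactant end of the path in the gas phase comes to 30.5 kcal/mol at B3LYP-D3(BJ)/def2-SVP, 29.4 kcal/mol at B3LYP-D3(BJ)/6-31G(d), 39.9 kcal/mol at M06-2X/6-31G(d), 35.8 kcal/mol at PBE0-D3(BJ)/def2-SVP and 37.4 kcal/mol at ωB97M-V/def2-TZVP. The blind forecast of 31.0 kcal/mol for the barrier in electronic energy above the minimum at the reactant end of the path at ωB97M-V/def2-TZVP//B3LYP-D3(BJ)/def2-SVP in the gas phase lies 6.4 kcal/mol under the calculated value.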